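On the pyridine ring of `[N-:8]=[N+:7]=[N:6][c:4]1cccc(-c2cc(F)cc(F)c2)[n:1]1`, the ring nitrogen N1 has a substituted carbon on each side. One neighbour, C4, carries the azide through N6, and the chain runs on as N6, N7, N8, with N8 at the free end. The other neighbour of N1 carries a phenyl ring with two fluorines, each meta to the bond that joins the two rings. The fluorines stand on the phenyl ring, several bonds from N1. The remaining three carbons of the pyridine ring each carry a hydrogen. In the azide as drawn, N7 has a formal plus charge and N8 a formal minus charge, and the ring nitrogen N1 has none.

As drawn, the whole change is `Fc1cc(F)cc(-c2ccc[c:4]([N:6]=[N+:7]=[N-:8])[n:1]2)c1>>Fc1cc(F)cc(-c2ccc[c:4]3[n:6][n:7][n:8][n:1]23)c1`.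

As drawn, from left to right, this step is an azide-tetrazole ring closure.

Read from left to right, this is a change inside one molecule, and no partner comes in. N1-N8 forms, and it is the one new bond as drawn. N1 starts with two bonded neighbours, C4 and the carbon with the aryl group, and ends with three, with N8 as the third. N8 starts as a chain end and ends bonded to both N7 and N1.

Now the atoms C4, N6, N7, N8 and N1 are linked in a closed loop. The product `Fc1cc(F)cc(-c2ccc[c:4]3[n:6][n:7][n:8][n:1]23)c1` therefore has a five-membered ring with four nitrogens and one carbon. This new ring shares the bond between C4 and N1 with the old six-membered ring, so the product is a fused pair of rings.

C4-N6 is a single bond in the azide as drawn, and C4-N6 gains double-bond character in the product. No bond breaks as drawn. The formal charges of the azide are gone from the product as drawn.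

The aryl group stays on its carbon throughout. In the product, that carbon and N8 are both bonded directly to N1, so the difluorophenyl ring stands right beside the new ring.

A bond's progress is the share made of its change in Wiberg bond order from end to end of the path; the energies, electronic, in the gas phase, at B3LYP-D3(BJ)/def2-SVP, count from the minimum at the reactant end of the path.

This step's barrier is 21.2 kcal/mol and its reaction energy +4.1 kcal/mol.

At the saddle point N1-N8 measures 1.96 Å (bond order 0.48).

39%: so far the forming bond has come at the saddle point; over 382 steps of the class, computed alike, the median is 36%, and the middle eight tenths run from 23% to 39%: this step lies at the upper edge of that span, within a point of its end.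

Halved at the median of their reaction energies, +0.9 kcal/mol, these steps show a median of 25% at the saddle points of the half with the lower reaction energies and of 38% in the other half: in this class the bonds have come less far at the saddle points of the steps with the lower reaction energies; this step is of the half with the higher reaction energies.

Its class beside two others computed alike, in the order of their median reaction energies; each gives that median and the median of how far the bonds have come at the saddle points: a 1,3-dipolar cycloaddition of a nitrile oxide to an alkyne, 118 steps: -76.2 kcal/mol, 18%; a transfer of two hydrogens from formic acid to an imine, drawn as one step, 37 steps: -17.3 kcal/mol, 50%; this step's class, 382 steps: +0.9 kcal/mol, 36%.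

In this step's class the bonds have come within 13 points of the class's median in eight of ten or more of the steps: so much to allow for on a next step of the class; less far the lower that next step's reaction energy. At the more reliable ωB97M-V/def2-TZVP the median reaction energy for this step's class would be about -5 kcal/mol in place of +0.9 kcal/mol, so over half of the steps counted for it are downhill, not uphill.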